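What sits on the reacting atoms of `C[N:7]=[N+:8]=[N-:6].CCOC(=O)C[C:4]#[CH:2]>>CCOC(=O)C[c:4]1[n:7](C)[n:8][n:6][cH:2]1`?

As drawn, from left to right, this step is a 1,3-dipolar cycloaddition of an azide to an alkyne.

The azide `C[N:7]=[N+:8]=[N-:6]` carries a methyl group on N7, at one end of the chain N7, N8, N6. N8, in the middle, bears the formal positive charge. N6, at the far end, bears the formal negative charge and has no substituent. The alkyne `[CH:2]#[C:4]CC(=O)OCC` has a hydrogen on C2. C4 bears a methylene group, and that methylene carbon is bonded to the carbonyl carbon of an ethyl ester.

Which new bonds join the two molecules? Two bonds form. N7 forms a new bond to C4, the alkyne carbon with the methylene group, and N6 forms a new bond to C2, the alkyne carbon with the hydrogen.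

What does the product look like? The product `CCOC(=O)C[c:4]1[cH:2][n:6][n:8][n:7]1C` holds a ring of five atoms: C4, N7, N8, N6 and C2. C4-C2, drawn as a triple bond in the alkyne, is a ring bond here. The methyl group on N7 and the methylene group on C4 stand on neighbouring ring atoms.

As its zero a barrier has the separated molecules; one level serves throughout, B3LYP-D3(BJ)/def2-SVP, and the energies are electronic; nothing was optimised in a solvent model: the gas-phase geometries are kept, and the energy in such a model is computed on them as they are.

This step's barrier stands at 10.7 kcal/mol in the gas phase and at 14.5 kcal/mol in a conductor-like polarizable continuum model of acetonitrile, and the shift is +3.8 kcal/mol.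

In the class as counted, 486 steps, a median shift of +2.0 kcal/mol is found, and a span of +1.0 kcal/mol to +3.1 kcal/mol for eight of ten; this step is one of the counted; it lies above that span.

As for a further step of this class, the estimate of the barrier in the conductor-like model of acetonitrile is the value in the gas phase plus 2.0 kcal/mol; the margin that goes with the estimate is 1.1 kcal/mol, the span's greatest distance from the median; that margin is on the change of medium alone; the margin of this class is larger than half of its median shift (1.1 kcal/mol against 2.0 kcal/mol): in eight of ten counted steps the barrier shifts the same way, by +1.0 kcal/mol at one end and +3.1 kcal/mol at the other.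

For the step at hand, 10.7 kcal/mol plus 2.0 kcal/mol gives 12.7 kcal/mol, while the conductor-like model of acetonitrile gives 14.5 kcal/mol; the gap, 1.8 kcal/mol, lies outside the margin; had nothing been added, 3.8 kcal/mol would lie between the two.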